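`CO[CH:8]=[C:5]=O.CC[C:9](C)=[C:4]=O`

Which bonds have to be made, and which broken, among C8, C5, C9 and C4? You read them off the drawing: `CO[CH:8]=[C:5]=O.CC[C:9](C)=[C:4]=O>>CC[C@@:9]1(C)[C:5](=O)[C@H:8](OC)[C:4]1=O`. The step drawn here, read from left to right, is a [2+2] cycloaddition of two ketenes to a cyclobutane-1,3-dione. What is new on the product side? Two bonds form: C8-C4 and C5-C9. And what is gone? Nothing breaks outright, but C8-C5 drops to a single bond, and C9-C4 drops to a single bond. What are the reactants? One is methoxyketene: C8 carries a methoxy group and one hydrogen and is doubly bonded to C5, and C5 has a double bond to its oxygen. The other is ethylmethylketene: C9 carries a methyl group and an ethyl group and is doubly bonded to C4, and C4 has a double bond to its oxygen. Each new bond joins the substituted carbon of one ketene to the carbonyl carbon of the other. What stands on the product side? One molecule, whose ring reads C9, C5, C8, C4, with C4 bonded to C9. C5 and C4 are its two ketone carbons. The product is drawn with a defined configuration at C9 and at C8. Electronic energies in the gas phase are used throughout; a reaction energy is the difference between the separate, relaxed molecules of the two sides; one set of geometries, optimised at B3LYP-D3(BJ)/def2-SVP, serves both levels. For this step the calculation gives a reaction energy of -36.6 kcal/mol at B3LYP-D3(BJ)/def2-SVP and of -30.1 kcal/mol at B3LYP-D3(BJ)/def2-TZVP: a shift of +6.5 kcal/mol. In this class, with 52 steps counted, the median shift is +6.9 kcal/mol, with eight of ten between +6.0 kcal/mol and +8.0 kcal/mol; this step is among those counted and lies inside that span. For a further step in this class, add 6.9 kcal/mol to the value at B3LYP-D3(BJ)/def2-SVP, and the result estimates that step's reaction energy at B3LYP-D3(BJ)/def2-TZVP, with a margin of 1.1 kcal/mol, as far as that span reaches from the median; the margin tells how well the one level can stand in for the other in this class, not how accurate either is. This step by the rule: -36.6 kcal/mol plus 6.9 kcal/mol comes to -29.7 kcal/mol, against -30.1 kcal/mol at B3LYP-D3(BJ)/def2-TZVP, a gap of 0.4 kcal/mol, inside the margin. B3LYP-D3(BJ)/def2-TZVP puts this step's reaction energy too high: on the same geometries ωB97M-V/def2-TZVP gives -37.4 kcal/mol.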